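In `Cc1co[c:3]([N:7]=[N+:2]=[N-:8])[n:5]1` the azide chain N7, N2, N8 hangs on C3, the ring carbon between the ring oxygen and the ring nitrogen N5. A methyl group sits on the other ring carbon bonded to N5. The chain end N8 and the ring nitrogen N5 are linked through N2, N7 and C3. The step runs `Cc1co[c:3]([N:7]=[N+:2]=[N-:8])[n:5]1>>Cc1co[c:3]2[n:7][n:2][n:8][n:5]12`. The step drawn here, read from left to right, is an azide-tetrazole ring closure. N5-N8 forms in this step, and a new five-membered ring closes through C3, N7, N2, N8 and N5. The product `Cc1co[c:3]2[n:7][n:2][n:8][n:5]12` carries two five-membered rings that share C3 and N5, and the methyl group stays on its carbon. Nothing leaves the molecule: the two sides are isomers, and the three azide nitrogens and N5 now make a row of four nitrogens inside the new ring.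

The saddle point and the minima on both sides were optimised at B3LYP-D3(BJ)/def2-SVP in gas phase, and each other level named below is a single point on those geometries. How high is the barrier to this ring closure, what is the reaction energy, and how far do these numbers differ from level to level? Energies are given in electronic energy at B3LYP-D3(BJ)/def2-SVP in the gas phase, unless something else is named, and a barrier is counted from the reactant at its lowest located minimum. For the climb to the saddle point, the calculation arrives at a 28.8 kcal/mol barrier in electronic energy above the reactant at its lowest located minimum at B3LYP-D3(BJ)/def2-SVP in the gas phase. The product side comes with a reaction energy of 13.8 kcal/mol in electronic energy between the separate, relaxed molecules of the two sides at B3LYP-D3(BJ)/def2-SVP in the gas phase.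

Two of the other levels share a functional and differ in basis set. What does each of them give, for the barrier and for the reaction energy alike? On those geometries, M06-2X/6-31G(d) comes to a 28.5 kcal/mol barrier in electronic energy above the reactant at its lowest located minimum at M06-2X/6-31G(d)//B3LYP-D3(BJ)/def2-SVP in the gas phase. For the two sides of the step it yields a reaction energy of 7.5 kcal/mol in electronic energy between the separate, relaxed molecules of the two sides at M06-2X/6-31G(d)//B3LYP-D3(BJ)/def2-SVP in the gas phase. Set against B3LYP-D3(BJ)/def2-SVP, M06-2X/6-31G(d)//B3LYP-D3(BJ)/def2-SVP moves the barrier, counted from the reactant at its lowest located minimum, by 0.4 kcal/mol, which counts as about the same, both in electronic energy in the gas phase. The same two questions now go to the other basis set. On the same geometries, the calculation gives a 30.2 kcal/mol barrier in electronic energy above the reactant at its lowest located minimum at M06-2X/6-311+G(d,p)//B3LYP-D3(BJ)/def2-SVP in the gas phase. The two sides of the step stand at a reaction energy of 10.2 kcal/mol in electronic energy between the separate, relaxed molecules of the two sides at M06-2X/6-311+G(d,p)//B3LYP-D3(BJ)/def2-SVP in the gas phase. Set against B3LYP-D3(BJ)/def2-SVP, M06-2X/6-311+G(d,p)//B3LYP-D3(BJ)/def2-SVP raises the barrier, counted from the reactant at its lowest located minimum, by 1.4 kcal/mol, both in electronic energy in the gas phase.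

One level remains, a different functional with a basis set of its own. What comes out there on the same geometries? For the saddle point and the reactant, the calculation yields a 26.9 kcal/mol barrier in electronic energy above the reactant at its lowest located minimum at ωB97M-V/def2-TZVP//B3LYP-D3(BJ)/def2-SVP in the gas phase. The product side comes out with a reaction energy of 7.7 kcal/mol in electronic energy between the separate, relaxed molecules of the two sides at ωB97M-V/def2-TZVP//B3LYP-D3(BJ)/def2-SVP in the gas phase. Set against B3LYP-D3(BJ)/def2-SVP, ωB97M-V/def2-TZVP//B3LYP-D3(BJ)/def2-SVP lowers the barrier, counted from the reactant at its lowest located minimum, by 1.9 kcal/mol, both in electronic energy in the gas phase.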